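A: The forecaster saw the structures, the bonds that change, the level and the medium; it saw no number of the calculation. The step as drawn is `CO[C:1]1=[CH:4][C:5](=O)[C@H:3]1C(F)F>>CO/[C:1]([CH:4]=[C:5]=O)=[CH:3]/C(F)F`.

B: What can be read straight off that drawing?

A: The reactant is a four-membered ring. C1 carries the methoxy group and is doubly bonded to C4. C5 is the carbonyl carbon, and C3 is the saturated ring carbon that bears the difluoromethyl group. C5-C3 breaks, C1-C3 rises to a double bond, C4-C1 drops to a single bond, and C5-C4 rises to a double bond.

As drawn, from left to right, this step is an electrocyclic ring opening of a cyclobutenone to a vinylketene.

B: What height did the forecaster reason toward?

A: The forecaster reasoned that the methoxy group would stabilize the reactant through conjugation with the carbonyl at C5, and it mistakenly expected that donation to persist into the product, where the methoxy group donates into the C1-C3 double bond and no longer into the carbonyl. It judged that the difluoromethyl group should rotate outward and add little to the barrier, but it mistook the direction: the drawn product has that group cis to the ketene, so the group rotates inward. The forecaster concluded that the barrier would sit a little above that of the parent ring, because of the stabilized reactant.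

B: And the saddle point?

A: The forecaster pictured C5-C3 as clearly stretched there. It reasoned that a step close to thermoneutral or mildly uphill should place the transition state near the middle of the path.

B: Then on to the energies.

A: Energies are given in electronic energy at ωB97M-V/def2-TZVP//B3LYP-D3(BJ)/def2-SVP in the gas phase, unless something else is named, and a barrier is counted from the minimum at the reactant end of the path.

B: How do the two ends of the path compare?

A: The step comes with a 0.8 kcal/mol reaction energy in electronic energy between the minima at the two ends of the path at ωB97M-V/def2-TZVP//B3LYP-D3(BJ)/def2-SVP in the gas phase.

B: And the climb?

A: The calculation gives a 22.0 kcal/mol barrier in electronic energy above the minimum at the reactant end of the path at ωB97M-V/def2-TZVP//B3LYP-D3(BJ)/def2-SVP in the gas phase. The blind forecast of 31.0 kcal/mol for the barrier in electronic energy above the minimum at the reactant end of the path at ωB97M-V/def2-TZVP//B3LYP-D3(BJ)/def2-SVP in the gas phase came out 9.0 kcal/mol too high.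

B: What does the saddle point look like?

A: The optimised structure has a single imaginary frequency of 399i cm-1. The bond that breaks has a C5-C3 distance of 1.59 Å at the reactant end of the path and a C5-C3 distance of 2.21 Å at the transition state. The forecast of 2.12 Å for C5-C3 came out 0.09 Å too short, which counts as a hit.

B: What do the two atoms of that bond carry?

A: Charges are IAO charges and bond orders are Wiberg bond orders in the IAO basis, at B3LYP-D3(BJ)/def2-SVP. The carbonyl carbon has 0.37 e on C5 at the reactant end of the path and 0.42 e on C5 at the transition state. Its ring partner has -0.23 e on C3 at the reactant end of the path and -0.35 e on C3 at the transition state.

B: Does the path break into parts?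

A: Along the path the bonds change in one stage.

B: Where do the bonds stand at the top?

A: The bond that breaks shows a bond order of 0.34 for C5-C3 at the transition state, and C5-C3 has covered 64% of the way to its product bond order. The remaining three show a bond order of 1.38 for C5-C4, a bond order of 1.25 for C1-C3 and a bond order of 1.30 for C4-C1. The blind forecast that the transition state would be central does not hold: the saddle point is late.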